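Which bonds have to be made and broken in this reaction: `[BH3-:4][NH3+:8].CC(C)(C)[C:6](c1ncco1)=[O:5]>>[BH2:4][NH2:8].CC(C)(C)[C@H:6](c1ncco1)[OH:5]`?

The step drawn here, read from left to right, is a transfer of two hydrogens from an amine borane to a carbonyl group.

Start with the labels. H8-O5 forms and H4-C6 forms, while H8-N8 breaks and B4-H4 breaks. Alongside these four changes, C6-O5 drops to a single bond. H8 passes from N8 to O5, and H4 passes from B4 to C6, all in the same step.

Now look at where those atoms sit. The amine borane, `[BH3-:4][NH3+:8]`, is one boron and one nitrogen joined by a single bond, with three hydrogens on each atom. As drawn, B4 has a formal negative charge and N8 a formal positive charge. H8 is one of the three hydrogens on N8, and H4 is one of the three on B4. The remaining four hydrogens stay where they are, two on B4 and two on N8.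

The second molecule, `CC(C)(C)[C:6](c1ncco1)=[O:5]`, is a ketone. Its carbonyl carbon C6 holds O5 through a double bond and has two further neighbours. One is a tert-butyl group, a carbon bearing three methyl groups. The other is a five-membered ring of one oxygen, one nitrogen and three carbons, attached through the ring carbon that lies between the ring oxygen and the ring nitrogen. Neither C6 nor O5 bears a hydrogen here, and no bond of the ring or of the tert-butyl group changes.

On the right, `CC(C)(C)[C@@H:6]([OH:5])c1ncco1` has a new hydroxyl group at O5, and C6 is now a stereocentre with four different groups, drawn as one configuration. The other product, `BN`, carries no formal charges.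

Geometries from B3LYP-D3(BJ)/def2-SVP; on them electronic energies in the gas phase, barriers from the complex of the two partners. Counted from the separated molecules this step's barrier at B3LYP-D3(BJ)/def2-SVP is negative, -0.3 kcal/mol: the two first bind to a complex 13.8 kcal/mol below them, and the saddle point still lies below where they started; so the barriers here count from that complex. Keep basis-set superposition in mind: with a double-zeta basis, partners that sit close use each other's basis functions, so the complex and the saddle point both come out a few kcal/mol too low relative to the separated molecules. +1.2 kcal/mol: by so much this step's barrier moves from B3LYP-D3(BJ)/def2-SVP, 13.5 kcal/mol, to B3LYP-D3(BJ)/def2-TZVP, 14.7 kcal/mol. That move has a median of +1.4 kcal/mol in its class (155 steps computed alike) and runs from +0.7 kcal/mol to +1.9 kcal/mol in eight of ten: this step lies inside that span. A next step of this class computed alike: its barrier at B3LYP-D3(BJ)/def2-SVP plus the class's median, give or take 0.7 kcal/mol, is what to expect at B3LYP-D3(BJ)/def2-TZVP: it held in eight of ten or more of these steps. For this step too the sum came within the allowance: 14.9 kcal/mol, 0.2 kcal/mol from its barrier at B3LYP-D3(BJ)/def2-TZVP; without the median added the miss is 1.2 kcal/mol; this step is itself among the 155 steps counted.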